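Exam question: given `C=CC[N+:7](=[CH2:3])[O-:6]` and `CO/[CH:8]=[CH:9]/C`, which bonds does each of the four computed paths form, how high is each barrier, and what goes with the lower barrier?

All four paths start from these same two structures. In `C=CC[N+:7](=[CH2:3])[O-:6]`, N7 is bonded to C3, to O6 and to an allyl group, with a formal positive charge on N7 and a formal negative charge on O6. In `C/[CH:9]=[CH:8]/OC`, the alkene carbon C8 bears the methoxy group and the alkene carbon C9 bears the methyl group. Two bonds form in every path, and a five-membered ring closes that holds C3, N7, O6, C8 and C9.

The fork has two parts. One is the orientation of the alkene: either C3-C8 and O6-C9 form, or C3-C9 and O6-C8 form. The other is the shape of the transition state, exo or endo, and each orientation comes in both shapes. Endo and exo go by the alkene's methyl group here, and not by its ether group. The exo methyl-bearing carbon at oxygen path forms C3-C8 and O6-C9: `C=CC[N+:7](=[CH2:3])[O-:6].CO/[CH:8]=[CH:9]/C>>C=CC[N:7]1[CH2:3][C@H:8](OC)[C@@H:9](C)[O:6]1`. The endo methyl-bearing carbon at carbon path forms C3-C9 and O6-C8: `C=CC[N+:7](=[CH2:3])[O-:6].CO/[CH:8]=[CH:9]/C>>C=CC[N:7]1[CH2:3][C@@H:9](C)[C@H:8](OC)[O:6]1`. The endo methyl-bearing carbon at oxygen path forms C3-C8 and O6-C9 as well and ends in `C=CC[N:7]1[CH2:3][C@@H:8](OC)[C@H:9](C)[O:6]1`. The exo methyl-bearing carbon at carbon path forms C3-C9 and O6-C8 as well and ends in `C=CC[N:7]1[CH2:3][C@H:9](C)[C@@H:8](OC)[O:6]1`. Within each orientation, the exo and endo products are drawn as mirror images, but the hand drawn is arbitrary: the reactants are achiral, so each path gives both enantiomers. In all four, C3-N7 drops to a single bond, and the alkene bond between C8 and C9 drops to a single bond.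

Three things are open. How far have the two new bonds come at each transition state? How high is each barrier? Do charge and reaction energy go along with the barrier?

Start with the bonds, where by bond order is meant the Wiberg bond order in the IAO basis, by charge the IAO charge, at B3LYP-D3(BJ)/def2-SVP. In the optimised structures, C3-C8 has covered 41% of the way to its product bond order at the transition state of the exo methyl-bearing carbon at oxygen path, and O6-C9 has covered 36% of the way to its product bond order. Where C9 meets C3, C3-C9 has covered 40% of the way to its product bond order at the transition state of the endo methyl-bearing carbon at carbon path, and O6-C8 has covered 26% of the way to its product bond order. Back at the pairing of C3 with C8, C3-C8 has covered 45% of the way to its product bond order at the transition state of the endo methyl-bearing carbon at oxygen path, and O6-C9 has covered 39% of the way to its product bond order. For the remaining path, C3-C9 has covered 42% of the way to its product bond order at the transition state of the exo methyl-bearing carbon at carbon path, and O6-C8 has covered 30% of the way to its product bond order.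

Now the height of each path, for which energies are given in electronic energy at ωB97M-V/def2-TZVP//B3LYP-D3(BJ)/def2-SVP in the gas phase, unless something else is named, and a barrier is counted from the separated molecules. The calculation arranges the four as follows: in rising order of the barrier in electronic energy above the separated molecules at ωB97M-V/def2-TZVP//B3LYP-D3(BJ)/def2-SVP in the gas phase: the exo methyl-bearing carbon at carbon path, 11.7 kcal/mol; the endo methyl-bearing carbon at carbon path, 13.6 kcal/mol; the exo methyl-bearing carbon at oxygen path, 14.9 kcal/mol; the endo methyl-bearing carbon at oxygen path, 19.2 kcal/mol. For the pair that forms C3-C9, the barrier in electronic energy above the separated molecules at ωB97M-V/def2-TZVP//B3LYP-D3(BJ)/def2-SVP in the gas phase of the exo methyl-bearing carbon at carbon path lies 1.9 kcal/mol below that of the endo methyl-bearing carbon at carbon path. The exo methyl-bearing carbon at carbon path is favoured over the endo methyl-bearing carbon at carbon path, of the paths computed. Across the orientations, with both paths exo, the barrier in electronic energy above the separated molecules at ωB97M-V/def2-TZVP//B3LYP-D3(BJ)/def2-SVP in the gas phase of the exo methyl-bearing carbon at oxygen path lies 3.2 kcal/mol above that of the exo methyl-bearing carbon at carbon path. The remaining comparison is this one: the barrier in electronic energy above the separated molecules at ωB97M-V/def2-TZVP//B3LYP-D3(BJ)/def2-SVP in the gas phase of the endo methyl-bearing carbon at oxygen path lies 7.5 kcal/mol above that of the exo methyl-bearing carbon at carbon path.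

Where does each transition state stand on its path? The transition state of the exo methyl-bearing carbon at oxygen path is early, and the transition state of the endo methyl-bearing carbon at carbon path is early. Of the other two, the transition state of the endo methyl-bearing carbon at oxygen path is central, and the transition state of the exo methyl-bearing carbon at carbon path is early.

Next comes the charge on the oxygen. The calculation has -0.45 e on O6 at the transition state of the exo methyl-bearing carbon at oxygen path and -0.51 e on O6 at the transition state of the endo methyl-bearing carbon at carbon path. The other two paths carry -0.44 e on O6 at the transition state of the endo methyl-bearing carbon at oxygen path and -0.49 e on O6 at the transition state of the exo methyl-bearing carbon at carbon path. Does the charge on O6 go along with the barrier here?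

Among the four paths, in every pair that differs in both, the lower barrier in electronic energy above the separated molecules at ωB97M-V/def2-TZVP//B3LYP-D3(BJ)/def2-SVP in the gas phase goes with the more negative charge on O6 at the transition state; in two further pairs the barrier differs though that charge does not.

Now the reaction energies. Computed for the four products, they run in rising order of the reaction energy in electronic energy between the separate, relaxed molecules of the two sides at ωB97M-V/def2-TZVP//B3LYP-D3(BJ)/def2-SVP in the gas phase: the endo methyl-bearing carbon at carbon path, -40.9 kcal/mol, and the exo methyl-bearing carbon at carbon path, -40.9 kcal/mol, about the same; the endo methyl-bearing carbon at oxygen path, -34.7 kcal/mol, and the exo methyl-bearing carbon at oxygen path, -34.7 kcal/mol, about the same. Does the reaction energy go along with the barrier here?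

Among the four paths, in every pair that differs in both, the lower barrier in electronic energy above the separated molecules at ωB97M-V/def2-TZVP//B3LYP-D3(BJ)/def2-SVP in the gas phase goes with the lower reaction energy between the separate, relaxed molecules of the two sides; in two further pairs the barrier differs though the reaction energy does not.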